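Here is the step: `COC(=O)[CH:4]=[N+:5]=[N-:3].c1ccc([N:6]=[C:7]=[S:9])cc1>>COC(=O)[C@H:4]1[N:5]=[N:3]/[C:7](=[N:6]/c2ccccc2)[S:9]1`. I start with the bonds. C4-S9 forms. N3-C7 forms. C4-N5 drops to a single bond. S9-C7 drops to a single bond.

Now I place the atoms. C4 is the diazo carbon, and it bears the ester group and one hydrogen. N3 is the terminal nitrogen of the diazo group, and N5 stands between N3 and C4. C7 is the central carbon of the isothiocyanate, with S9 on one side and N6 on the other. N6 carries the phenyl ring. The diazo partner brings three ring atoms: C4, N5 and N3. The isothiocyanate brings two: C7 and S9. The drawn product has a five-membered ring. N6 stays outside that ring, double-bonded to C7.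

As drawn, from left to right, this step is a 1,3-dipolar cycloaddition of a diazo compound to an isothiocyanate. This way round at the carbon-sulfur double bond is one of several ways in which these two partners could add: at either double bond of the isothiocyanate group, and either way round at each; calculation alone does not settle which way such partners take in an experiment.

I set down my questions. How high is the climb to the saddle point? From which starting point do I count it? How far does the number move when I change the method on the same structures? What happens when I surround the molecules with a continuum? Where does the step end?

I need one convention before any energy: unless something else is named, an energy here is an electronic energy at ωB97M-V/def2-TZVP on geometries from B3LYP-D3(BJ)/def2-SVP in the gas phase, and a barrier is counted from the separated molecules. For this step the calculation finds a barrier above the separated molecules, in electronic energy at ωB97M-V/def2-TZVP//B3LYP-D3(BJ)/def2-SVP in the gas phase that comes to 29.1 kcal/mol.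

I turn to the starting point. The two partners can also sit together as a complex. That complex is the minimum at the reactant end of the path. The same saddle point then carries a barrier above the complex of the two partners, in electronic energy at ωB97M-V/def2-TZVP//B3LYP-D3(BJ)/def2-SVP in the gas phase that comes to 34.3 kcal/mol.

I now have one saddle point and two starting points. How far apart do they lie with the method that made the geometries? Counted from the complex of the two partners the barrier in electronic energy at B3LYP-D3(BJ)/def2-SVP in the gas phase is 8.7 kcal/mol higher than counted from the separated molecules. One caution: in a basis of this size each partner borrows the other's basis functions once the two are close, which lowers the complex and the transition state by a few kcal/mol against the separated molecules (basis-set superposition).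

Next I hold every structure still and change only the method. Here, with the saddle point and the minima on both sides kept as optimised at B3LYP-D3(BJ)/def2-SVP, the barrier in electronic energy above the separated molecules in the gas phase comes to 26.7 kcal/mol at B3LYP-D3(BJ)/def2-SVP, 29.4 kcal/mol at M06-2X/6-311+G(d,p), 28.5 kcal/mol at M06-2X/6-31G(d), 31.2 kcal/mol at ωB97X-D/6-311+G(d,p) and 29.1 kcal/mol at ωB97M-V/def2-TZVP.

I take the shifts one at a time. Set against B3LYP-D3(BJ)/def2-SVP, M06-2X/6-31G(d)//B3LYP-D3(BJ)/def2-SVP raises the barrier, counted from the separated molecules, by 1.8 kcal/mol, both in electronic energy in the gas phase. Now the same functional with the other basis set. Set against B3LYP-D3(BJ)/def2-SVP, M06-2X/6-311+G(d,p)//B3LYP-D3(BJ)/def2-SVP raises the barrier, counted from the separated molecules, by 2.7 kcal/mol, both in electronic energy in the gas phase. One method remains. Set against B3LYP-D3(BJ)/def2-SVP, ωB97X-D/6-311+G(d,p)//B3LYP-D3(BJ)/def2-SVP raises the barrier, counted from the separated molecules, by 4.5 kcal/mol, both in electronic energy in the gas phase.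

I come to the medium around the molecules. I begin with one solvent and its two models. At B3LYP-D3(BJ)/def2-SVP, in electronic energy, a conductor-like polarizable continuum model of toluene in place of the gas phase moves the barrier, counted from the separated molecules, by 0.2 kcal/mol, which counts as about the same. At B3LYP-D3(BJ)/def2-SVP, in electronic energy, the SMD (solvation model based on density) continuum model of toluene in place of the gas phase moves the barrier, counted from the separated molecules, by 0.5 kcal/mol, which counts as about the same. I move on to the second solvent. At B3LYP-D3(BJ)/def2-SVP, in electronic energy, a conductor-like polarizable continuum model of acetonitrile in place of the gas phase moves the barrier, counted from the separated molecules, by 0.3 kcal/mol, which counts as about the same. At B3LYP-D3(BJ)/def2-SVP, in electronic energy, the SMD (solvation model based on density) continuum model of acetonitrile in place of the gas phase lowers the barrier, counted from the separated molecules, by 1.6 kcal/mol.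

That leaves the end of the path, where the five-membered ring is closed. The step shows a -5.2 kcal/mol reaction energy between the minima at the two ends of the path, in electronic energy at ωB97M-V/def2-TZVP//B3LYP-D3(BJ)/def2-SVP in the gas phase. The same path shows a 4.7 kcal/mol reaction energy between the minima at the two ends of the path, in electronic energy at B3LYP-D3(BJ)/def2-SVP in the gas phase.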